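You have two structures in front of you, `C[SiH:5](C)[CH2:6][C:4](C1OCCO1)=[O:1]` on the left and `C[SiH:5](C)[O:1][C:4](C1OCCO1)=[CH2:6]` on the right, and the groups around the reacting atoms can be read straight off them. As drawn, from left to right, this step is a 1,3-shift of a silyl group from carbon to oxygen. What is the molecule on the left? It is a ketone: C4 is the carbonyl carbon, doubly bonded to O1. What flanks C4? On one side stands C6, a methylene carbon; on the other stands a ring carbon bonded to two oxygens. That ring is a dioxolane, five-membered, with three carbons and two oxygens. C6 joins C4 to Si5, and Si5 carries two methyl groups and one hydrogen. And the molecule on the right? It is a silyl enol ether: the dimethylsilyl group, hydrogen included, sits on O1, and C6 is a methylene end with two hydrogens and no silicon. Which bond is new on the product side? Si5-O1 forms. Which bond is gone? Si5-C6 breaks. What happens to the two bonds that link C6 and O1 through C4? C6-C4 rises to a double bond, and C4-O1 drops to a single bond. Both levels are run on one set of geometries, from B3LYP-D3(BJ)/def2-SVP; a reaction energy is the difference between the reactant and the product, each at its lowest located minimum; all energies are electronic energies in the gas phase. At B3LYP-D3(BJ)/def2-SVP this step's reaction energy is -7.7 kcal/mol; at B3LYP-D3(BJ)/def2-TZVP it is -9.8 kcal/mol: the reaction energy shifts by -2.1 kcal/mol. In this class, with 203 steps counted, the shift has its median at -2.5 kcal/mol; -3.3 kcal/mol to -1.8 kcal/mol holds eight of ten; this step, one of those counted, lies inside that span. For a further step of this class, its reaction energy at B3LYP-D3(BJ)/def2-SVP less 2.5 kcal/mol stands for the one at B3LYP-D3(BJ)/def2-TZVP, with a margin of 0.8 kcal/mol, that span's farthest reach from its median; the margin is on the shift between the two levels alone, not on how accurate either level is. For this step the rule yields -7.7 kcal/mol less 2.5 kcal/mol, that is -10.2 kcal/mol; at B3LYP-D3(BJ)/def2-TZVP the calculation gives -9.8 kcal/mol; the two values lie 0.4 kcal/mol apart, inside the margin; taken over unchanged, the value at B3LYP-D3(BJ)/def2-SVP would lie 2.1 kcal/mol from the one at B3LYP-D3(BJ)/def2-TZVP.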